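`C1COC([S@:3]([S:7][CH3:6])=[O:4])O1`

I start with the drawing. S3 carries O4, S7 and a ring carbon that sits between the two oxygens of a dioxolane ring. S7 carries the methyl carbon C6. H6 sits on C6. The step as drawn is `C1COC([S@:3]([S:7][CH3:6])=[O:4])O1>>[CH2:6]=[S:7].C1COC([S:3][OH:4])O1`.

As drawn, from left to right, this step is a syn elimination of a thiosulfinate over five centres, giving a thiocarbonyl compound and a sulfenic acid.

I commit to the bonds. H6-O4 forms. H6-C6 breaks. S7-S3 breaks. C6-S7 rises to a double bond. S3-O4 drops to a single bond.

What would one expect from these structures? The forecaster reasoned that the ring on S3 would make S3 a slightly better leaving partner. It thought the S7-S3 bond would cost less to cleave than a typical single bond. The forecaster judged the methyl carbon C6 to be unactivated. It reasoned that the hydrogen would have to travel along a bent path between C6 and O4. That bend should raise the barrier. The forecaster reasoned that the step would trade a carbon-hydrogen bond and a sulfur-sulfur bond for an oxygen-hydrogen bond and a weak carbon-sulfur pi bond. It reasoned that both products would be poorly stabilised, so the electronic energy should rise.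

How high is the saddle point? I need a convention before I answer. Unless the sentence names something else, read every energy as electronic energy at ωB97M-V/def2-TZVP on geometries from B3LYP-D3(BJ)/def2-SVP in the gas phase and every barrier as measured from the reactant at its lowest located minimum. The calculation gives a barrier that comes to 30.2 kcal/mol in electronic energy above the reactant at its lowest located minimum at ωB97M-V/def2-TZVP//B3LYP-D3(BJ)/def2-SVP in the gas phase. The blind forecast of 32.0 kcal/mol for the barrier in electronic energy above the reactant at its lowest located minimum at ωB97M-V/def2-TZVP//B3LYP-D3(BJ)/def2-SVP in the gas phase proved 1.8 kcal/mol too high, which counts as a hit.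

Now I hold the geometries fixed and change the level. Five levels go side by side. The barrier in electronic energy above the reactant at its lowest located minimum in the gas phase, always with the saddle point and the minima on both sides as optimised at B3LYP-D3(BJ)/def2-SVP, comes to 19.4 kcal/mol at B3LYP-D3(BJ)/def2-SVP, 22.7 kcal/mol at M06-2X/6-311+G(d,p), 19.7 kcal/mol at PBE0-D3(BJ)/def2-SVP, 22.5 kcal/mol at ωB97X-D/def2-SVP and 30.2 kcal/mol at ωB97M-V/def2-TZVP.

I take the shifts one at a time. Going from B3LYP-D3(BJ)/def2-SVP to M06-2X/6-311+G(d,p)//B3LYP-D3(BJ)/def2-SVP, in electronic energy in the gas phase, raises the barrier, counted from the reactant at its lowest located minimum, by 3.3 kcal/mol. I commit to that and move on. Going from B3LYP-D3(BJ)/def2-SVP to ωB97X-D/def2-SVP//B3LYP-D3(BJ)/def2-SVP, in electronic energy in the gas phase, raises the barrier, counted from the reactant at its lowest located minimum, by 3.1 kcal/mol. One shift remains. Going from B3LYP-D3(BJ)/def2-SVP to PBE0-D3(BJ)/def2-SVP//B3LYP-D3(BJ)/def2-SVP, in electronic energy in the gas phase, moves the barrier, counted from the reactant at its lowest located minimum, by 0.3 kcal/mol: the two values count as about the same.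

Now the end of the path. The step has a reaction energy that comes to 24.2 kcal/mol in electronic energy between the minima at the two ends of the path at ωB97M-V/def2-TZVP//B3LYP-D3(BJ)/def2-SVP in the gas phase. It also has a reaction energy that comes to 14.9 kcal/mol in electronic energy between the minima at the two ends of the path at B3LYP-D3(BJ)/def2-SVP in the gas phase. The two sides show a reaction energy that comes to 25.8 kcal/mol in electronic energy between the separate, relaxed molecules of the two sides at ωB97M-V/def2-TZVP//B3LYP-D3(BJ)/def2-SVP in the gas phase. The blind forecast of 20.0 kcal/mol for the reaction energy in electronic energy between the separate, relaxed molecules of the two sides at ωB97M-V/def2-TZVP//B3LYP-D3(BJ)/def2-SVP in the gas phase proved 5.8 kcal/mol too low.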